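Across `C[C:1](=[O:3])/[C:7](N)=[C:8](/C)[NH2:2]>>C[C:1]12[O:3][C:7]1(N)[C:8]2(C)[NH2:2]`, the bonds to be made are C1-C8 and C7-O3, while C7-C8 and C1-O3 each drop to a single bond. What changes in this step is this: a carbon-carbon bond forms, a carbon-oxygen bond forms, a carbon-carbon double bond becomes a single bond and a carbon-oxygen double bond becomes a single bond; the class of this step holds steps that start from one molecule, taken from a public data set and computed anew, that share one pattern of such changes with it. The class takes in which changing bonds share an atom and leaves out all else in a structure; in size the members go up to 9 non-hydrogen atoms. The reactant is an open-chain, uncharged enone with two primary amino groups. Its carbonyl carbon C1 bears a methyl group and the double-bonded oxygen O3, and its third neighbour is C7. C7 bears an amino group and is double-bonded to C8, which bears a second methyl group and the amino group with nitrogen N2. The carbonyl group and the carbon-carbon double bond are joined through the single bond between C1 and C7, so the four atoms O3, C1, C7 and C8 form an unbranched run with a double bond at each end. The product is a bicycle of two three-membered rings, an oxirane of C1, O3 and C7 and a cyclopropane of C1, C7 and C8, which share the edge between C1 and C7. Each of C1, C7 and C8 is now a ring carbon with four single bonds: C1 bears a methyl group, C7 an amino group, and C8 a methyl group and N2. Counted from the minimum at the reactant end of the path: electronic energies, gas phase, geometries from B3LYP-D3(BJ)/def2-SVP throughout. +0.4 kcal/mol: by so much this step's barrier moves from B3LYP/def2-SVP, 82.7 kcal/mol, to B3LYP-D3(BJ)/def2-SVP, 83.1 kcal/mol. For that change the class's median is -0.4 kcal/mol over 118 steps computed alike; eight of ten lie between -0.9 kcal/mol and +0.4 kcal/mol; this step lies at the upper edge of that span. A small median move, -0.4 kcal/mol: the allowance is what to mind; what carries over to a next step computed alike is the barrier at B3LYP/def2-SVP plus the class's median, with an allowance of 0.8 kcal/mol, as an estimate of the barrier at B3LYP-D3(BJ)/def2-SVP: eight of ten or more of the counted steps lay inside. Taken as it is, this step's barrier at B3LYP/def2-SVP misses the one at B3LYP-D3(BJ)/def2-SVP by 0.4 kcal/mol; once the median is added the distance is 0.8 kcal/mol (the sum: 82.3 kcal/mol): within the allowance; here the barrier at B3LYP/def2-SVP taken as it is lies nearer than the sum. This step is itself among the 118 steps counted.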